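`CCN1CCC(Cc2ccc([C:4](CCN(C)C)=[O:6])cc2)CC1.[RuH:5]<-1<-2<-3<-4<-56(<-[NH2:1]CC[N]6S(=O)(c6ccc(C)cc6)=O)<-[cH]6[cH]5[c]1([cH]2[cH]4[c]63C)C(C)C`

Bonded to Ru5 are the hydride H5 and the nitrogen N1, which carries the proton H1 and a second hydrogen. The partner is a ketone: its carbon C4 bears O6, an aryl ring and a chain ending in a dimethylamino group, and the aryl ring carries, through a methylene link, a saturated six-membered ring with an ethyl group on its nitrogen. The step reads `CCN1CCC(Cc2ccc([C:4](CCN(C)C)=[O:6])cc2)CC1.[RuH:5]<-1<-2<-3<-4<-56(<-[NH2:1]CC[N]6S(=O)(c6ccc(C)cc6)=O)<-[cH]6[cH]5[c]1([cH]2[cH]4[c]63C)C(C)C>>CCN1CCC(Cc2ccc([C@@H:4](CCN(C)C)[OH:6])cc2)CC1.[Ru:5]<-1<-2<-3<-4<-56([N](CC[NH:1]6)S(c6ccc(cc6)C)(=O)=O)<-[cH]6[cH]5[c]4(C)[cH]1[cH]3[c]62C(C)C`. Arrows mark atoms through which ligands lend electrons to the metal, and arrows from neighbouring carbons stand for one side-on hold. At the start Ru5 holds cymene and a tosylated ethylenediamine. The step is the reduction of a carbonyl group by a ruthenium hydride and the amine bound beside it. As the drawing has it, C4-H5 and O6-H1 form while Ru5-H5 and N1-H1 break. Both energies and geometries stem from the neural network potential OrbMol v2. The two drawn molecules lie together as one complex at the start and at the end. This is a single step of the cycle, from a complex taken as already formed. The aromatic ring on C4 points away from the ring ligand of Ru5, and the opposite arrangement was not computed. In the drawn end, C4 is a stereocentre of one configuration, and N1 stays on Ru5 with its second hydrogen.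

The forecaster saw the structures, the type of step, the method and a remark on the start, and no number. The forecaster took the hydride H5 and the acidic proton H1 as a well-matched pair and expected them to move in one concerted, six-membered, outer-sphere step, with H5 reaching C4 first and H1 following to O6 once the oxygen had gained negative charge. It reasoned that the tosyl group made H1 acidic and turned the resulting amido nitrogen into a better donor to ruthenium, which helped the metal tolerate losing the hydride, but it was mistaken to credit the tosyl group, which sits on the other nitrogen: H1 is acidic mainly because N1 is bound to the metal, and N1 becomes a better donor by losing H1. It judged C4 only moderately electrophilic, as the ketone was conjugated with an aryl ring bearing a weakly donating alkyl group. It also reasoned that, in the arrangement taken, the saddle point lost an attractive contact between the arene hydrogens and the aryl ring, at a little cost in energy. It took the first minimum to be already a hydrogen-bonded complex, held by H1 to O6 and perhaps by contacts with the flexible amine chain, and on these grounds it expected a modest barrier. It pictured the saddle as fairly central but slightly product-like for hydride transfer, with H5 still well apart from C4 and its bond to Ru5 only moderately lengthened. It judged the energy change small and slightly uphill, the stronger carbon-hydrogen and oxygen-hydrogen bonds being offset by the lost conjugation of the carbonyl and by the formation of an unsaturated metal amido species, although the alcohol stayed hydrogen-bonded to the amido nitrogen.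

OrbMol v2 aims to copy ωB97M-V/def2-TZVPD, and a small network taught at that level on like steps corrected its electronic energies. Electronic energies include no zero-point energy, while a hydrogen moves in this step. Gas-phase electronic energy is meant, counted from the starting minimum. The transfer crosses a 22.0 kcal/mol barrier. A single arrangement and conformer of the partners was followed, and a lower one may exist. The step ends 2.7 kcal/mol above its start, and the second minimum has to pass a barrier that comes to 19.3 kcal/mol for the way back. The guess for the barrier, 10.5 kcal/mol, was 11.5 kcal/mol too low, and on the end minus the start the forecaster gave 3.0 kcal/mol, which is 0.3 kcal/mol too high.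

The atoms Ru5, H5, C4, O6, H1 and N1 make up the six-membered ring of the transfer. At the saddle point the hydride lies nearer to carbon than to the metal but still bridges both, and the proton is on the move. On the carbon side, C4-H5 stands at 1.25 Å in the transition structure. On C4-H5 in the transition structure the forecaster named 1.50 Å, which is 0.25 Å too long. On the metal side, Ru5-H5 is 1.88 Å in the transition state. The guess for Ru5-H5 at the saddle point, 1.73 Å, ended up 0.15 Å too short. For the proton, at the saddle point O6-H1 measures 1.29 Å, and N1-H1 is 1.20 Å at the transition state. Of the bonds that stay, Ru5-N1 is 2.09 Å in the transition state, and O6-C4 is 1.33 Å in the transition state. Along the path of the hydride, the angle Ru5-H5-C4 is 152° at the saddle, and along that of the proton, at the saddle point the angle N1-H1-O6 comes to 165°. No bond lengths are given for the start and the end, as too few were checked. The path runs through to the alcohol, and it is less sure that no ion pair, with the hydride alone moved, lies on the way behind a saddle point of its own.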